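Bonds to make and break in `FC(F)(F)[N:6]=[C:7]=[N:2]C(F)(F)F.[O:5]=[CH:1][OH:4]>>FC(F)(F)[NH:6]/[C:7](=[N:2]/C(F)(F)F)[O:5][CH:1]=[O:4]`: N6-H4 and C7-O5 form, O4-H4 breaks. As drawn, from left to right, this step is an addition of a carboxylic acid to a carbodiimide over a ring of six, giving the O-acylisourea.

Left side, molecule one: `FC(F)(F)[N:6]=[C:7]=[N:2]C(F)(F)F` is the carbodiimide. C7 sits between N6 and N2, double-bonded to each of them, and each of these two nitrogens carries a trifluoromethyl group. Left side, molecule two: `[O:5]=[CH:1][OH:4]` is formic acid. Its C1 carries one hydrogen, a double bond to O5 and a single bond to O4, and O4 holds H4. Right side: one molecule, `[O:4]=[CH:1][O:5]/[C:7](=[N:2]\C(F)(F)F)[NH:6]C(F)(F)F`, the O-acylisourea. H4 passes from O4 to N6, which now has three neighbours: the former H4, its trifluoromethyl group and C7. N6-C7 drops to a single bond. The acid's oxygen that binds to C7 is O5, the doubly bonded one. O5-C1 drops to a single bond and C1-O4 rises to a double bond, and the two oxygens swap roles: O4 is now the doubly bonded oxygen, and O5 bridges C1 and C7. C1 with its hydrogen is a formyl group on O5. C7 has three neighbours on the product side, O5, N6 and N2, and carries no hydrogen or carbon.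

A reaction energy is the difference between the separate, relaxed molecules of the two sides; the comparison is of electronic energies in the gas phase; one set of geometries, optimised at B3LYP-D3(BJ)/def2-SVP, serves both levels. From B3LYP-D3(BJ)/def2-SVP to ωB97M-V/def2-TZVP this step's reaction energy goes from -22.0 kcal/mol to -19.9 kcal/mol; the shift is +2.1 kcal/mol. Over 71 counted steps of this class, the median shift is +2.2 kcal/mol and eight of ten fall between +1.9 kcal/mol and +3.1 kcal/mol; not among those counted, this step lies inside that span. Given a further step of the class, its reaction energy at B3LYP-D3(BJ)/def2-SVP plus 2.2 kcal/mol stands for the one at ωB97M-V/def2-TZVP, with a margin of 0.9 kcal/mol, that span's farthest reach from its median; the margin tells how well the one level can stand in for the other in this class, not how accurate either is. This step by the rule: -22.0 kcal/mol plus 2.2 kcal/mol comes to -19.8 kcal/mol, against -19.9 kcal/mol at ωB97M-V/def2-TZVP; the two values lie 0.1 kcal/mol apart, inside the margin; if the 2.2 kcal/mol is left out, the gap comes to 2.1 kcal/mol.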